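`Clc1ccccc1[C:2](=[O:8])[SiH3:3]`

The bond to be made is Si3-O8 and the bond to be broken is Si3-C2, among the labelled atoms of `Clc1ccccc1[C:2](=[O:8])[SiH3:3]>>Clc1ccccc1[C:2][O:8][SiH3:3]`.

As drawn, from left to right, this step is a 1,2-shift of silicon from carbon to oxygen in an acylsilane.

The reactant `[O:8]=[C:2]([SiH3:3])c1ccccc1Cl` is a single neutral molecule, and its two parts are joined at C2. C2 is the carbonyl carbon: it carries a double bond to O8, a single bond to Si3 and a single bond to a carbon of a benzene ring. The ring carbon next to the one bearing C2 carries a chlorine atom, and the other four ring carbons carry hydrogen. Si3 is the silicon of a silyl group, with three hydrogens and C2 as its four neighbours. O8 is terminal as drawn, bonded to C2 alone. The three labelled atoms thus form the chain O8, C2, Si3, with C2 in the middle. The chlorine atom, the benzene ring and the three hydrogens on Si3 stand unchanged on both sides of the arrow.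

In the product `[SiH3:3][O:8][C:2]c1ccccc1Cl` the three labelled atoms form the chain C2, O8, Si3, with O8 in the middle. Si3-O8 is the new bond, Si3-C2 is lost, and C2-O8 drops to a single bond. C2 now bears two neighbours, O8 and the ring carbon; O8 bears C2 and Si3; and Si3 bears O8 and its three hydrogens.

Counted from the reactant at its lowest located minimum; in this class one molecule passes through the saddle point; all at B3LYP-D3(BJ)/def2-SVP in the gas phase, the geometries and harmonic frequencies too. The energy that vibrations keep at absolute zero, the zero-point energy, differs between starting point and saddle point: that difference is added. In electronic energy 35.2 kcal/mol, with zero-point energy 34.7 kcal/mol: this reaction's correction comes to -0.5 kcal/mol. 81 reactions counted for the class: a median correction of -0.7 kcal/mol, four in five between -1.1 kcal/mol and -0.4 kcal/mol. A margin of 0.4 kcal/mol around the electronic barrier less 0.7 kcal/mol took in at least four in five of these reactions: keep it for a further reaction. 35.2 kcal/mol less 0.7 kcal/mol leaves 34.5 kcal/mol; computed: 34.7 kcal/mol; the gap, 0.2 kcal/mol, lies inside the margin.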